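`C[Se:1]c1ccc(C(F)(F)F)cc1.C[C:4](=[O:9])[O:8][OH:5]`

Se1 carries two carbon groups, a methyl group and a benzene ring, and the ring has a trifluoromethyl group para to Se1; O5 is the outer oxygen of a peroxy chain, bonded to H5 and to O8, and O8 is bonded to C4, the carbonyl carbon of an acetyl group: `C[Se:1]c1ccc(C(F)(F)F)cc1.C[C:4](=[O:9])[O:8][OH:5]>>C[Se@:1](c1ccc(C(F)(F)F)cc1)=[O:5].C[C:4]([OH:9])=[O:8]`. As drawn, from left to right, this step is an oxidation of a selenide to the selenoxide by a peracid. The left side holds two molecules. One is the aryl methyl selenide, with two single bonds at Se1 and no oxygen on selenium. The other is peracetic acid, in which C4 bears a methyl group, a double bond to O9 and a single bond to O8, and the chain runs on from O8 through O5 to H5. The right side also holds two molecules. One is the selenoxide, with three groups drawn on Se1: the methyl group, the ring and O5, joined by a double bond, and the drawing gives Se1 a defined handedness. The other is acetic acid. O5 passes from O8 to Se1: the O5-O8 bond is lost and the Se1-O5 bond forms. H5 passes from O5 to O9: the O5-H5 bond is lost and the H5-O9 bond forms. At C4, the C4-O9 bond drops to a single bond and the O8-C4 bond rises to a double bond. O9, the carbonyl oxygen of the peracid, is the hydroxyl oxygen of the acid, and O8 is its carbonyl oxygen. By reaction energy is meant the difference between the separate, relaxed molecules of the two sides; the comparison is of electronic energies in the gas phase; the geometries come from B3LYP-D3(BJ)/def2-SVP and stay the same at both levels. For this step the calculation gives a reaction energy of -23.3 kcal/mol at B3LYP-D3(BJ)/def2-SVP and of -30.3 kcal/mol at B3LYP-D3(BJ)/def2-TZVP: a shift of -7.0 kcal/mol. For this class (36 counted steps), the same change of level shifts the reaction energy by -7.0 kcal/mol in the median, by -7.6 kcal/mol to -5.9 kcal/mol in eight of ten; among those counted, this step lies inside that span. Given a further step of the class, the reaction energy at B3LYP-D3(BJ)/def2-TZVP is estimated as the one at B3LYP-D3(BJ)/def2-SVP less 7.0 kcal/mol, usually to within 1.1 kcal/mol (how far the span above reaches from its median); that margin is on the change of level alone. Worked on this step, -23.3 kcal/mol less 7.0 kcal/mol makes -30.3 kcal/mol: the value at B3LYP-D3(BJ)/def2-TZVP, to the tenth.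

How often such an estimate holds was counted on some computed cases of the class; for further cases it may hold less often.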